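Student: When someone quotes "the barrier" for this rearrangement, which number do they mean?

Tutor: Let us start with the structures. The reactant is `CCOC(=O)/[CH:4]=[CH:7]/[CH2:3][O:8][C:9](OC)=[CH2:1]`. C9 carries a methoxy group, the terminal methylene C1 and the oxygen O8. O8 is joined to the methylene C3, and C3 sits next to the double bond between C7 and C4. C4 bears the ethyl ester group. In the product, `CCOC(=O)[C@H:4]([CH2:1][C:9](OC)=[O:8])[CH:7]=[CH2:3]`, C1-C4 is a new bond and O8-C3 is lost. C9-O8 rises to a double bond, and C3-C7 rises to a double bond as well. C1-C9 drops to a single bond, and C7-C4 drops to a single bond. At the transition state the reacting atoms form a ring of six atoms, in the boat shape, with the carbonyl group of the ethyl ester s-trans to the reacting C7-C4 double bond.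

What would one say with nothing but these drawings? The forecaster reasoned that the second alkoxy group on C9 should stabilise the developing carbonyl and bring the barrier down. It thought that the ester at C4 would help somewhat in the same direction. The forecaster argued that the boat arrangement should cost extra energy against a chair. For the reaction energy, the forecaster reasoned that gaining an ester carbonyl and a carbon-carbon single bond should release much energy. It thought that the lost conjugation between double bond and ester would take some of that back.

Now an energy needs a convention: unless something else is named, an energy here is an electronic energy at ωB97M-V/def2-TZVP on geometries from B3LYP-D3(BJ)/def2-SVP in the gas phase, and a barrier is counted from the reactant at its lowest located minimum. For this saddle point the calculation gives a barrier of 28.9 kcal/mol in electronic energy above the reactant at its lowest located minimum at ωB97M-V/def2-TZVP//B3LYP-D3(BJ)/def2-SVP in the gas phase. The blind forecast of 28.0 kcal/mol for the barrier in electronic energy above the reactant at its lowest located minimum at ωB97M-V/def2-TZVP//B3LYP-D3(BJ)/def2-SVP in the gas phase came out 0.9 kcal/mol too low, which counts as a hit. On the energy of the whole step, the blind forecast of -23.0 kcal/mol for the reaction energy in electronic energy between the separate, relaxed molecules of the two sides at ωB97M-V/def2-TZVP//B3LYP-D3(BJ)/def2-SVP in the gas phase came out 11.7 kcal/mol too high.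

The starting point of the count is the next choice. Following the path back from the saddle point leads to a minimum of its own, and counting from there yields a barrier of 22.7 kcal/mol in electronic energy above the minimum at the reactant end of the path at ωB97M-V/def2-TZVP//B3LYP-D3(BJ)/def2-SVP in the gas phase.

Then comes the level of theory, with the structures kept as they are: on the geometries optimised at B3LYP-D3(BJ)/def2-SVP, the saddle point's and those of the minima on both sides, the barrier in electronic energy above the reactant at its lowest located minimum in the gas phase comes to 22.8 kcal/mol at B3LYP-D3(BJ)/def2-SVP, 25.4 kcal/mol at B3LYP/6-31G(d), 26.3 kcal/mol at PBE0-D3(BJ)/def2-SVP, 25.4 kcal/mol at PBE0-D3(BJ)/def2-TZVP and 28.9 kcal/mol at ωB97M-V/def2-TZVP. Each can also be read as a shift against the level of the geometries. For the same functional, set against B3LYP-D3(BJ)/def2-SVP, B3LYP/6-31G(d)//B3LYP-D3(BJ)/def2-SVP raises the barrier, counted from the reactant at its lowest located minimum, by 2.5 kcal/mol, both in electronic energy in the gas phase (this shift includes the effect of dropping the dispersion correction). With the other functional, set against B3LYP-D3(BJ)/def2-SVP, PBE0-D3(BJ)/def2-SVP//B3LYP-D3(BJ)/def2-SVP raises the barrier, counted from the reactant at its lowest located minimum, by 3.5 kcal/mol, both in electronic energy in the gas phase. Finally, set against B3LYP-D3(BJ)/def2-SVP, PBE0-D3(BJ)/def2-TZVP//B3LYP-D3(BJ)/def2-SVP raises the barrier, counted from the reactant at its lowest located minimum, by 2.5 kcal/mol, both in electronic energy in the gas phase.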